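Notes to self, starting from the drawings. `[CH2:1]=[O+:4][O-:8]` is a chain of three atoms: C1 is a methylene end, double-bonded to O4, which carries the formal plus charge, and O8 at the far end carries the formal minus charge. In `CC(C)/[CH:3]=[CH:5]/[N+](=O)[O-]` the double bond runs between C3 and C5, trans. C3 bears the isopropyl group and C5 bears the nitro group, so the two ends of that double bond are told apart at a glance.

Now the fork. The chain can lie on the double bond in two orientations. In one, C1-C3 forms and O8-C5 forms, which puts the nitro-bearing carbon at oxygen: `[CH2:1]=[O+:4][O-:8].CC(C)/[CH:3]=[CH:5]/[N+](=O)[O-]>>CC(C)[C@@H:3]1[CH2:1][O:4][O:8][C@H:5]1[N+](=O)[O-]`. In the other, C1-C5 forms and O8-C3 forms, which puts the nitro-bearing carbon at carbon: `[CH2:1]=[O+:4][O-:8].CC(C)/[CH:3]=[CH:5]/[N+](=O)[O-]>>CC(C)[C@H:3]1[O:8][O:4][CH2:1][C@@H:5]1[N+](=O)[O-]`. Either way C1-O4 drops to a single bond, and the bond between C3 and C5 drops to a single bond too. Each product is a five-membered ring with two neighbouring oxygens. Each orientation comes in an exo and an endo form, so there are four paths and two products, with the same bonds changing inside each pair.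

From the structures one would expect O8 to act as the nucleophilic end and C1 as the electrophilic end, with the nitro group making the alkene strongly electron-poor. The forecaster reasoned that the empty orbital of the alkene should have its largest lobe on the carbon remote from the nitro group. It reasoned that O8 should therefore bond to C3 and that C1 should go onto C5. The forecaster mistakenly held that the reversed orientation would put C1 on the electron-rich end of the alkene and O8 on the carbon already depleted by the nitro group; in fact C3, which C1 would join, is the electron-poor end. The forecaster expected that both at-oxygen paths would sit above the at-carbon pair. The forecaster expected that the endo form would gain a little from the nitro group beside C1 in the at-carbon pair. In the at-oxygen pair the endo nitro group should suffer repulsion from the oxygen end of the dipole. The forecaster judged that the barriers would rise from the endo at-carbon path through the exo at-carbon path and the exo at-oxygen path to the endo at-oxygen path.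

Barriers are counted from the separated molecules; unless something else is named they are given in electronic energy, in the gas phase, at ωB97M-V/def2-TZVP//B3LYP-D3(BJ)/def2-SVP. The blind forecast that the barriers would rise in the order the endo nitro-bearing carbon at carbon path, the exo nitro-bearing carbon at carbon path, the exo nitro-bearing carbon at oxygen path and the endo nitro-bearing carbon at oxygen path holds as far as the calculation tells them apart: in rising order of the barrier in electronic energy above the separated molecules at ωB97M-V/def2-TZVP//B3LYP-D3(BJ)/def2-SVP in the gas phase: the endo nitro-bearing carbon at carbon path, -5.9 kcal/mol, and the exo nitro-bearing carbon at carbon path, -5.8 kcal/mol, about the same; the exo nitro-bearing carbon at oxygen path, -4.0 kcal/mol; the endo nitro-bearing carbon at oxygen path, -1.8 kcal/mol.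

What do the saddle points look like? By bond order is meant the Wiberg bond order in the IAO basis, at B3LYP-D3(BJ)/def2-SVP. The transition state is early in all four paths. Now the four structures, one at a time.

The optimised geometry has C1-C3 at 2.33 Å and O8-C5 at 2.32 Å at the transition state of the exo nitro-bearing carbon at oxygen path. C1-C3 stands at 23% of its change in bond order, and O8-C5 stands at 16% of its change in bond order.

Swapping the orientation and keeping the shape brings C1-C5 at 2.62 Å and O8-C3 at 2.39 Å at the transition state of the exo nitro-bearing carbon at carbon path. C1-C5 stands at 12% of its change in bond order, and O8-C3 stands at 15% of its change in bond order. At the transition state of the exo nitro-bearing carbon at carbon path, O8-C3 and C1-C5 are about equally far along.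

Next, the calculation locates C1-C3 at 2.46 Å and O8-C5 at 2.34 Å at the transition state of the endo nitro-bearing carbon at oxygen path. C1-C3 stands at 20% of its change in bond order, and O8-C5 stands at 16% of its change in bond order.

The remaining saddle point has C1-C5 at 2.61 Å and O8-C3 at 2.43 Å at the transition state of the endo nitro-bearing carbon at carbon path. C1-C5 stands at 10% of its change in bond order, and O8-C3 stands at 12% of its change in bond order. O8-C3 and C1-C5 are about equally far along at the transition state of the endo nitro-bearing carbon at carbon path.

Back to the barriers, pair by pair. Within one orientation, the barrier in electronic energy above the separated molecules at ωB97M-V/def2-TZVP//B3LYP-D3(BJ)/def2-SVP in the gas phase of the exo nitro-bearing carbon at carbon path and that of the endo nitro-bearing carbon at carbon path lie 0.1 kcal/mol apart, which counts as about the same. The endo nitro-bearing carbon at carbon path and the exo nitro-bearing carbon at carbon path lie too close to name a winner. Across the orientations, the barrier in electronic energy above the separated molecules at ωB97M-V/def2-TZVP//B3LYP-D3(BJ)/def2-SVP in the gas phase of the exo nitro-bearing carbon at oxygen path lies 1.9 kcal/mol above that of the endo nitro-bearing carbon at carbon path. The barrier in electronic energy above the separated molecules at ωB97M-V/def2-TZVP//B3LYP-D3(BJ)/def2-SVP in the gas phase of the endo nitro-bearing carbon at oxygen path lies 4.1 kcal/mol above that of the endo nitro-bearing carbon at carbon path. The series as a whole spans a range of 4.1 kcal/mol between the lowest and the highest value of the barrier in electronic energy above the separated molecules at ωB97M-V/def2-TZVP//B3LYP-D3(BJ)/def2-SVP in the gas phase in the series.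

Then the product side, where two paths end at each ring. In rising order of the reaction energy in electronic energy between the separate, relaxed molecules of the two sides at ωB97M-V/def2-TZVP//B3LYP-D3(BJ)/def2-SVP in the gas phase: the exo nitro-bearing carbon at oxygen path, -71.6 kcal/mol, and the endo nitro-bearing carbon at oxygen path, -71.5 kcal/mol, and the endo nitro-bearing carbon at carbon path, -71.4 kcal/mol, and the exo nitro-bearing carbon at carbon path, -70.9 kcal/mol, about the same.

A second energy for each saddle point comes with the geometry step: the calculation has a barrier of -8.4 kcal/mol in electronic energy above the separated molecules at B3LYP-D3(BJ)/def2-SVP in the gas phase on the exo nitro-bearing carbon at oxygen path and a barrier of -9.5 kcal/mol in electronic energy above the separated molecules at B3LYP-D3(BJ)/def2-SVP in the gas phase on the exo nitro-bearing carbon at carbon path. Alongside these stand a barrier of -5.2 kcal/mol in electronic energy above the separated molecules at B3LYP-D3(BJ)/def2-SVP in the gas phase on the endo nitro-bearing carbon at oxygen path and a barrier of -8.7 kcal/mol in electronic energy above the separated molecules at B3LYP-D3(BJ)/def2-SVP in the gas phase on the endo nitro-bearing carbon at carbon path.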